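In `C/[CH:7]=[CH:3]/[CH2:9][N+:5](C)(C)[O-:1]>>C[C@@H:7]([CH:3]=[CH2:9])[O:1][N:5](C)C`, C7 is an alkene carbon bearing a methyl group, C3 is the other alkene carbon, and C9 is a methylene carbon between C3 and the nitrogen N5, which bears two methyl groups and the oxygen O1. The step drawn here, read from left to right, is a [2,3]-Meisenheimer rearrangement of an allylic amine oxide. The reactant is a tertiary amine oxide with a trans-disubstituted alkene, and it carries a formal positive charge on N5 and a formal negative charge on O1. The product is an uncharged alkoxyamine with a terminal alkene. The new bond on the product side is C7-O1, and C9-N5 is gone. C7-C3 drops to a single bond and C3-C9 rises to a double bond, which makes C9 a methylene end. C7, a flat alkene carbon on the reactant side, is a stereocentre on the product side, drawn as one enantiomer and bearing O1. The formal charges on N5 and O1 are both gone in the product. Throughout this class one molecule becomes another; the geometries, the harmonic frequencies and the energies all come from one level, B3LYP-D3(BJ)/def2-SVP in the gas phase; each reaction energy is the difference between the reactant and the product, each at its lowest located minimum: what the product side has, less what the reactant side has; for the free energies every species is an ideal gas at 1 atm and 298.15 K; the entropy term is minus the temperature times the change of entropy, product side less reactant side, a plus sign for entropy lost. This step's reaction energy is -15.5 kcal/mol in electronic energy and -16.7 kcal/mol in free energy: a correction of -1.2 kcal/mol. -0.8 kcal/mol is the entropy term by itself: with the count of molecules unchanged, translation carries over and rotation nearly so; zero-point energy and thermal enthalpy make up the other -0.4 kcal/mol of the correction. For the 17,607 computed steps of whatever class in which one molecule becomes another, the largest with 26 non-hydrogen atoms, the median of the corrections is +0.1 kcal/mol and four in five fall between -1.6 kcal/mol and +3.1 kcal/mol; where no class is known, the rule by the count of molecules adds nothing to the electronic reaction energy; keep a margin of 3.0 kcal/mol. Counting this class alone, 91 steps give a median correction of -1.8 kcal/mol, four in five between -2.5 kcal/mol and -1.0 kcal/mol; the step told here stands inside that range. The class's rule gives a further step's reaction energy in free energy as its electronic reaction energy less 1.8 kcal/mol, and its margin is 0.8 kcal/mol, and at least four in five of the counted corrections lie that near the median; neither margin says how accurate a reaction energy is at this level: each measures the spread of the correction. On this step the rule by the count of molecules adds nothing: -15.5 kcal/mol against -16.7 kcal/mol computed, 1.2 kcal/mol apart, inside the count's margin of 3.0 kcal/mol. The class's rule on this step: -15.5 kcal/mol less 1.8 kcal/mol gives -17.3 kcal/mol, which lies 0.6 kcal/mol from the computed -16.7 kcal/mol, inside the class's margin of 0.8 kcal/mol; of the two the class's rule lands nearer.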